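What could the forecaster see? It had no number of the calculation. It had the structures, the bonds that change, the level and the medium. The step as drawn is `CO[C:3](=[CH2:8])[O:9][CH2:2][C:6]#[C:7]c1cccc(F)c1>>CO[C:3]([CH2:8][C:7](c1cccc(F)c1)=[C:6]=[CH2:2])=[O:9]`.

Reading the left side, C3 carries a methoxy group, O9 and a double bond to the methylene end C8. O9 is joined to C2, C2 to the alkyne carbon C6, and the other alkyne carbon, C7, bears the fluorinated aryl ring. On the right, C8-C7 is a new bond and O9-C2 is gone. C3-O9 rises to a double bond, C8-C3 drops to a single bond and C2-C6 rises to a double bond. C6-C7, triple on the left, is double on the right, so C2, C6 and C7 make an allene. The step drawn here, read from left to right, is a propargyl Claisen-type [3,3]-sigmatropic rearrangement to an allene.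

What has to be known to guess the barrier? The forecaster reasoned that the two oxygen atoms on C3 should strengthen the interaction between C8 and C7. It expected the ester carbonyl gained in the product to push the barrier down. The forecaster thought that two things should push the other way: the bending of the alkyne and a propargylic carbon-oxygen bond stronger than an allylic one. The forecaster judged that the aryl ring on C7 should help and that the remote fluorine should matter only mildly. It concluded that these effects would balance at one definite height.

And the geometry? The forecaster pictured a loosely bonded array of six atoms. It expected O9-C2 to be clearly stretched and C8-C7 to be still long. The forecaster reasoned that the strong release of energy should pull the structure toward the reactant end, while the bending of the alkyne should demand geometric progress. It concluded that the transition state would be central.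

Each of these claims needs its number, and the height comes first. Unless something else is named, barriers are counted from the minimum at the reactant end of the path and given in electronic energy, in the gas phase, at ωB97M-V/def2-TZVP//B3LYP-D3(BJ)/def2-SVP. For this step the calculation gives a barrier that comes to 23.3 kcal/mol above the minimum at the reactant end of the path, in electronic energy at ωB97M-V/def2-TZVP//B3LYP-D3(BJ)/def2-SVP in the gas phase. The blind forecast of 27.0 kcal/mol for the barrier in electronic energy above the minimum at the reactant end of the path at ωB97M-V/def2-TZVP//B3LYP-D3(BJ)/def2-SVP in the gas phase was 3.7 kcal/mol too high. The step as a whole comes out with a reaction energy of -40.7 kcal/mol between the minima at the two ends of the path, in electronic energy at ωB97M-V/def2-TZVP//B3LYP-D3(BJ)/def2-SVP in the gas phase.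

The next thing to know is where the atoms stand at the saddle point. Take the new bond, the one between C8 and C7. The optimised structure has C8-C7 measuring 2.31 Å at the transition state, against C8-C7 measuring 1.53 Å at the product end of the path. The blind forecast of 2.25 Å for C8-C7 at the transition state was 0.06 Å too short, which counts as a hit. Now the bond that must break. The calculation has O9-C2 measuring 1.43 Å at the reactant end of the path and then O9-C2 measuring 1.76 Å at the transition state. The forecast of 1.95 Å for O9-C2 was 0.19 Å too long.

Distances need a second measure beside them. Charges are IAO charges and bond orders are Wiberg bond orders in the IAO basis, at B3LYP-D3(BJ)/def2-SVP. On that scale the saddle point has a C8-C7 bond order of 0.28 at the transition state and an O9-C2 bond order of 0.54. Around the ring stand a C3-O9 bond order of 1.29, a C2-C6 bond order of 1.33 and a C8-C3 bond order of 1.47. The alkyne unit shows a C6-C7 bond order of 2.38.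

What of the charges on the atoms of the breaking bond? O9 carries -0.36 e on O9 at the reactant end of the path and then -0.42 e on O9 at the transition state. Its old partner C2 carries -0.05 e on C2 at the reactant end of the path and then -0.11 e on C2 at the transition state.

How far along the whole change does the saddle point stand? C8-C7 stands at 28% of its change in bond order, and O9-C2 stands at 41% of its change in bond order. The two forming and breaking bonds have made 35% of their change in bond order on average. Along the path the bonds change in one stage. The blind forecast that the transition state would be central does not hold: the saddle point is early.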